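Both paths start from the same two molecules, and I write them down. One is the diazo compound `CC[CH:9]=[N+:4]=[N-:5]`. C9 carries an ethyl group and one hydrogen. C9 is bonded to N4, and N4 to the terminal N5. N4 holds the formal plus charge, N5 the formal minus charge. The other molecule is the alkyne `C1CC1[C:3]#[CH:7]`. C3 carries the cyclopropyl ring, C7 carries a hydrogen, and the triple bond runs between them.

The paths share their outline as well. C9 and N5, the two ends of the diazo unit, each bond to one alkyne carbon. A ring of five atoms closes, made of C9, N4, N5, C3 and C7. C9-N4 drops to a single bond. The triple bond between C3 and C7 becomes a double bond. N4 and N5 stay bonded to each other. The ethyl group and the cyclopropyl ring are carried along.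

The fork lies in which end meets which alkyne carbon. The names of the paths come from C3, the substituted carbon, and from the atom it meets. I take the two pairings in turn. On the substituted carbon at nitrogen path, `CC[CH:9]=[N+:4]=[N-:5].C1CC1[C:3]#[CH:7]>>CC[C@H:9]1[N:4]=[N:5][C:3](C2CC2)=[CH:7]1`, C9-C7 forms and N5-C3 forms. In the product `CC[C@@H:9]1[CH:7]=[C:3](C2CC2)[N:5]=[N:4]1`, C3 stands between N5 and C7 in the ring, and C7 links to C9. On the substituted carbon at carbon path, `CC[CH:9]=[N+:4]=[N-:5].C1CC1[C:3]#[CH:7]>>CC[C@@H:9]1[N:4]=[N:5][CH:7]=[C:3]1C1CC1`, C9-C3 forms and N5-C7 forms. In the product `CC[C@@H:9]1[N:4]=[N:5][CH:7]=[C:3]1C1CC1`, C3 stands between C9 and C7 in the ring, and C7 links to N5.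

I fix my terms now. Bond orders are Wiberg bond orders in the IAO basis, at B3LYP-D3(BJ)/def2-SVP. Three things are open. How far have the new bonds come at each transition state? How high is the barrier on each path? How evenly do the two new bonds move on each path?

I follow the substituted carbon at nitrogen path to its transition state. The reacting atoms there form a ring of five atoms. At C9, C9-C7 stands at 29% of its change in bond order at the transition state of the substituted carbon at nitrogen path. At N5, N5-C3 stands at 20% of its change in bond order. I have both bonds in view now, and on average the two forming bonds stand at 25% of their change in bond order.

Now I go through the same steps on the substituted carbon at carbon path. Here too the reacting atoms form a ring of five atoms at the transition state. At C9, C9-C3 stands at 29% of its change in bond order at the transition state of the substituted carbon at carbon path. At N5, N5-C7 stands at 23% of its change in bond order. With both bonds in view, on average the two forming bonds stand at 26% of their change in bond order.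

I come to the heights of the two saddle points. Unless something else is named, barriers are counted from the separated molecules and given in electronic energy, in the gas phase, at ωB97M-V/def2-TZVP//B3LYP-D3(BJ)/def2-SVP. In the calculation, the barrier in electronic energy above the separated molecules at ωB97M-V/def2-TZVP//B3LYP-D3(BJ)/def2-SVP in the gas phase on the substituted carbon at carbon path, 15.2 kcal/mol, and that on the substituted carbon at nitrogen path, 14.5 kcal/mol, are about the same. I want the gap as one figure. The barrier in electronic energy above the separated molecules at ωB97M-V/def2-TZVP//B3LYP-D3(BJ)/def2-SVP in the gas phase of the substituted carbon at nitrogen path and that of the substituted carbon at carbon path lie 0.7 kcal/mol apart, which counts as about the same. Does a verdict come out of that? The substituted carbon at nitrogen path and the substituted carbon at carbon path lie too close to name a winner.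

What sets the two transition states apart? I ask one question at a time. Where do they stand along their paths? The transition state is early in both paths. How much of the bond change has been made at each? The mean share of their change in bond order that the two forming bonds have made at the transition state of the substituted carbon at carbon path, 26%, and that at the transition state of the substituted carbon at nitrogen path, 25%, are about the same. How evenly do the forming bonds move? The synchronicity at the transition state of the substituted carbon at carbon path, 0.88, is larger than that at the transition state of the substituted carbon at nitrogen path, 0.82.

Where do the two products end up? The reaction energy in electronic energy between the separate, relaxed molecules of the two sides at ωB97M-V/def2-TZVP//B3LYP-D3(BJ)/def2-SVP in the gas phase on the substituted carbon at carbon path, -59.0 kcal/mol, and that on the substituted carbon at nitrogen path, -58.8 kcal/mol, are about the same. I take one more look at the same two saddle points. The barrier in electronic energy above the separated molecules at B3LYP-D3(BJ)/def2-SVP in the gas phase on the substituted carbon at carbon path, 12.2 kcal/mol, and that on the substituted carbon at nitrogen path, 11.3 kcal/mol, are about the same.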